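We begin with the frontier orbital energies of the two molecules in `F[C:2]F.Br[C:7]1=[CH:5]CCCC1>>F[C:2]1(F)[C@@:7]2(Br)CCCC[C@@H:5]12`. Partner A is `F[C:2]F`, which bears C2, and partner B is `Br[C:7]1=[CH:5]CCCC1`, which bears C5 and C7. The step drawn here, read from left to right, is an addition of a singlet carbene to an alkene (cyclopropanation). Partner A has the HOMO of partner A at -8.2 eV at B3LYP-D3(BJ)/def2-SVP and the LUMO of partner A at -2.4 eV at B3LYP-D3(BJ)/def2-SVP. Partner B has the HOMO of partner B at -6.5 eV at B3LYP-D3(BJ)/def2-SVP and the LUMO of partner B at 0.1 eV at B3LYP-D3(BJ)/def2-SVP. Which HOMO faces which LUMO across the smaller gap? Here the gap from the HOMO of partner A to the LUMO of partner B at B3LYP-D3(BJ)/def2-SVP, 8.3 eV, is larger than the gap from the HOMO of partner B to the LUMO of partner A at B3LYP-D3(BJ)/def2-SVP, 4.1 eV.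

Now let us read the drawing. C2 carries two fluorines and ends up bonded to both alkene carbons: C2-C7 and C2-C5 form, and C7-C5 drops to a single bond. C7 bears the bromine and C5 bears a hydrogen, and the remaining four ring carbons are methylene groups. The product has a three-membered ring fused onto the six-membered ring. The two ends of the double bond carry different groups, and we want to see what each new bond looks like on the way there. How long is each one at the saddle point?

The optimised structure has C2-C7 at 2.53 Å and C2-C5 at 1.92 Å at the transition state. In the finished ring we find C2-C7 at 1.49 Å at the product end of the path and C2-C5 at 1.49 Å. For the next question, the bond orders are of Wiberg's kind, in the IAO basis and the charges are IAO charges, at B3LYP-D3(BJ)/def2-SVP. How far has each bond come? On this scale, the bond order of C2-C7 at the transition state, 0.33, is smaller than that of C2-C5, 0.49. At the transition state, C2-C7 is less advanced than C2-C5, and the two forming bonds have made 41% of their change in bond order on average at the transition state. The third bond on the board shows a C7-C5 bond order of 1.42. Where does the saddle point lie between the two ends of the path? This is a central transition state, and the path has a single stage.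

Which partner gives electrons on the way to the saddle point? Partner B has given up 0.17 e of charge at the transition state, and partner A has taken up 0.17 e of charge at the transition state.

We turn now to energies, and the level here is B3LYP-D3(BJ)/def2-TZVP//B3LYP-D3(BJ)/def2-SVP in the gas phase and the kind of energy electronic energy, save where another is named; a barrier is measured from the complex of the two partners. What does it cost to bend each partner into shape? In the calculation, the electronic distortion energy of partner A at B3LYP-D3(BJ)/def2-SVP in the gas phase, 1.3 kcal/mol, is smaller than that of partner B, 7.8 kcal/mol. And what do the two bent partners gain from each other? Between them we find an electronic interaction energy of -7.4 kcal/mol between the two distorted partners at the transition state at B3LYP-D3(BJ)/def2-SVP in the gas phase.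

How high is the step, then? The calculation gives a barrier of 9.0 kcal/mol at B3LYP-D3(BJ)/def2-TZVP//B3LYP-D3(BJ)/def2-SVP in the gas phase, in electronic energy, above the complex of the two partners. Where does the step end? The path closes with a reaction energy of -37.1 kcal/mol at B3LYP-D3(BJ)/def2-TZVP//B3LYP-D3(BJ)/def2-SVP in the gas phase, in electronic energy, between the minima at the two ends of the path.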